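Begin with what the forecaster could see and what it could not: it saw the structures and the bonds that change, and it saw no number of the calculation. You get the same view: `C[c:11]1[n:6][cH:3][cH:9][n:8][n:10]1.CC(C)C[CH:7]=[CH2:5]>>CC(C)C[C@@H:7]1[C@H:9]2[CH:3]=[N:6][C@:11](C)([N:10]=[N:8]2)[CH2:5]1`.

The step drawn here, read from left to right, is a Diels-Alder reaction of an azine with an alkene.

Partner A is `C[c:11]1[n:6][cH:3][cH:9][n:8][n:10]1`, which bears C3, N6, N8, C9, N10 and C11, and partner B is `[CH2:5]=[CH:7]CC(C)C`, which bears C5 and C7.

What can you read off the drawing? Partner A is a six-membered ring with three nitrogens and a methyl group on C11. Partner B has its double bond at the end of the chain, with C5 as the methylene end and C7 bearing the isobutyl group. Two bonds form, C11-C5 and C9-C7. In the drawn product, N10-N8 and N6-C3 are double bonds and C5-C7 is a single bond.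

How would you reason with only this drawing in front of you? The forecaster reasoned that the ring with its three nitrogens would be the electrophilic partner. It expected electrons to flow from the alkene to the ring. The forecaster argued that C5 would be the nucleophilic end of the alkene. It thought that C11 with its two nitrogen neighbours would be the most electrophilic ring carbon. That pairing should make C11-C5 clearly the shorter of the two forming bonds at the transition state. The forecaster reasoned that C9 with one nitrogen neighbour and C7 with its isobutyl group would give a longer C9-C7. The forecaster assumed that the alkene would bring no strong donor. It also reasoned that disrupting the ring would have to be paid for at the transition state. It expected a sluggish reaction on those two counts. It judged that the transition state would be central.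

Now turn to the calculation. The saddle point has a single imaginary frequency of 480i cm-1. How far apart do the reacting carbons stand there? The optimised structure has a C11-C5 distance of 2.10 Å at the transition state. The forecast of 2.15 Å for C11-C5 is 0.05 Å longer than the calculated value and counts as a hit. The same structure also has a C9-C7 distance of 2.16 Å. The forecast of 2.45 Å for C9-C7 is 0.29 Å longer than the calculated value. Set side by side, C9-C7 at the transition state, 2.16 Å, is longer than C11-C5, 2.10 Å. For comparison, the adduct has a C11-C5 distance of 1.56 Å at the product end of the path and a C9-C7 distance of 1.57 Å.

How far have the bonds come? For this question, the bond orders are of Wiberg's kind, in the IAO basis and the charges are IAO charges, at B3LYP-D3(BJ)/def2-SVP. The saddle point shows a bond order of 0.42 for C11-C5 at the transition state and a bond order of 0.39 for C9-C7. On average the two forming bonds stand at 43% of their change in bond order, with a synchronicity of 0.97 at the transition state. On the look of the saddle point: the blind forecast that the transition state would be central holds: this is a central transition state. Along the path the bonds change in one stage. Inside the ring you find a bond order of 1.64 for N10-N8 at the transition state and a bond order of 1.63 for N6-C3. The alkene carbons show a bond order of 1.46 for C5-C7.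

Now look at the two partners as whole molecules. The gap from the HOMO of partner A to the LUMO of partner B at B3LYP-D3(BJ)/def2-SVP, 6.7 eV, is larger than the gap from the HOMO of partner B to the LUMO of partner A at B3LYP-D3(BJ)/def2-SVP, 4.9 eV. Partner A has taken up 0.10 e of charge at the transition state, and partner B has given up 0.10 e of charge at the transition state.

What about the energy? From here on, barriers are counted from the complex of the two partners; unless something else is named they are given in electronic energy, in the gas phase, at ωB97M-V/def2-TZVP//B3LYP-D3(BJ)/def2-SVP. The step as a whole comes with a -14.8 kcal/mol reaction energy in electronic energy between the minima at the two ends of the path at ωB97M-V/def2-TZVP//B3LYP-D3(BJ)/def2-SVP in the gas phase. What does it cost to bend each partner into shape? The electronic distortion energy of partner A at B3LYP-D3(BJ)/def2-SVP in the gas phase, 24.3 kcal/mol, is larger than that of partner B, 12.0 kcal/mol. Set against these costs stands an electronic interaction energy of -20.0 kcal/mol between the two distorted partners at the transition state at B3LYP-D3(BJ)/def2-SVP in the gas phase.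

And how high is the barrier from the complex? Keeping the structures of the saddle point and of the minima on both sides as B3LYP-D3(BJ)/def2-SVP gave them, the barrier in electronic energy above the complex of the two partners in the gas phase is 21.6 kcal/mol at B3LYP-D3(BJ)/def2-SVP, 20.7 kcal/mol at B3LYP-D3(BJ)/6-31G(d), 20.2 kcal/mol at M06-2X/6-31G(d), 25.7 kcal/mol at ωB97X-D/def2-TZVP and 23.3 kcal/mol at ωB97M-V/def2-TZVP. The blind forecast of 27.0 kcal/mol for the barrier in electronic energy above the complex of the two partners at ωB97M-V/def2-TZVP//B3LYP-D3(BJ)/def2-SVP in the gas phase lies 3.7 kcal/mol over the calculated value.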